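Notes to self, groups at the reacting atoms as drawn in `C[C:8](C#N)=[CH2:2].C[C:9](=[O:6])[O:4][OH:7]>>C[C@@:8]1(C#N)[CH2:2][O:7]1.C[C:9]([OH:6])=[O:4]`: C8 carries a methyl group and a cyano group, its double-bond partner C2 is a methylene end, and in the other molecule O7 sits between H7 and O4, with O4 joined to C9, the carbon of the acetyl group.

The step drawn here, read from left to right, is an epoxidation of an alkene by a peracid (the Prilezhaev reaction).

On the left stand the alkene `C=C(C)C#N`, methacrylonitrile, and the peracid `CC(=O)OO`, peracetic acid. On the right stand the epoxide `C[C@@]1(C#N)CO1` and acetic acid `CC(=O)O`. The epoxide is a three-membered ring of two carbons and one oxygen.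

New on the product side are C2-O7 and C8-O7, which close the ring on O7. O7-O4 breaks. O7-H7 breaks too, H7 passes to O6, and H7-O6 forms. C2-C8 drops to a single bond. O4-C9 rises to a double bond, and C9-O6 drops to a single bond: in the acid, O4 is the carbonyl oxygen and O6 the hydroxyl oxygen. In the epoxide, C8 bears four different partners, namely the methyl group, the cyano group, C2 and O7, and it is drawn with one defined configuration.

By reaction energy is meant the difference between the separate, relaxed molecules of the two sides; both levels are run on one set of geometries, from B3LYP-D3(BJ)/def2-SVP; the comparison is of electronic energies in the gas phase. From B3LYP-D3(BJ)/def2-SVP to ωB97M-V/def2-TZVP this step's reaction energy goes from -43.7 kcal/mol to -46.2 kcal/mol: the reaction energy shifts by -2.5 kcal/mol. For this class (503 counted steps), shifts run from -2.8 kcal/mol to -1.4 kcal/mol in eight cases of ten, with a median of -2.0 kcal/mol; among those counted, this step lies inside that span. Given a further step of the class, its reaction energy at B3LYP-D3(BJ)/def2-SVP less 2.0 kcal/mol stands for the one at ωB97M-V/def2-TZVP, give or take 0.8 kcal/mol (how far that span reaches from its median); the margin tells how well the one level can stand in for the other in this class, not how accurate either is. On this step: -43.7 kcal/mol less 2.0 kcal/mol gives -45.7 kcal/mol; the calculation at ωB97M-V/def2-TZVP has -46.2 kcal/mol, a gap of 0.5 kcal/mol, inside the margin.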